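`C[N+:9](C)([O-:7])[CH2:6]/[CH:8]=[CH:3]/C1CC1>>C[N:9](C)[O:7][C@@H:3](C1CC1)[CH:8]=[CH2:6]`

`CC(C)C/[CH:3]=[CH:8]/[CH2:6][N+:9](C)(C)[O-:7]>>CC(C)C[C@H:3]([CH:8]=[CH2:6])[O:7][N:9](C)C`

Read from left to right, both reactions drawn here are of one class: each is a [2,3]-Meisenheimer rearrangement of an allylic amine oxide.

The cyclopropyl member and the isobutyl member share the same reacting frame. Nitrogen N9 carries two methyl groups and the oxide oxygen O7; N9 bears a formal positive charge and O7 a formal negative charge. N9 is also bonded to the methylene carbon C6, and C6 is bonded to C8, which is joined by a double bond to C3. In each member, C3-O7 forms, C6-N9 breaks, C3-C8 drops to a single bond and C8-C6 rises to a double bond. The one group that is changed stands on C3, an atom that gains a bond: a cyclopropyl group in the cyclopropyl member, an isobutyl group in the isobutyl member. The cyclopropyl group is a saturated ring of three carbon atoms. The isobutyl group is an open chain, attached through a methylene carbon that is bonded to a carbon bearing two methyl groups. Each product is uncharged. In it, N9 keeps its two methyl groups and is bonded to O7, and O7 is bonded to C3. C3 carries a hydrogen, the changed group and a vinyl group made of C8 and the terminal methylene C6.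

No lower barrier is named where the two lie within 1.0 kcal/mol; each structure is optimised at B3LYP-D3(BJ)/def2-SVP, and the harmonic frequencies are computed on it at the same level; the level and the medium stay the same throughout: B3LYP-D3(BJ)/def2-SVP, in the gas phase; for either member a barrier is the height above the reactant at its lowest located minimum; 298.15 K and 1 atm, ideal gas, are the conditions of the free energies. For the cyclopropyl member the barrier in electronic energy is 9.9 kcal/mol, for the isobutyl member it is 11.9 kcal/mol; between the two lies a gap of 2.0 kcal/mol, the cyclopropyl member being the lower. The cyclopropyl member comes to a barrier of 8.7 kcal/mol in free energy, the isobutyl member to one of 9.7 kcal/mol; the gap, 1.0 kcal/mol, is too close to call. The cyclopropyl member's barrier moves by -1.2 kcal/mol from electronic energy to free energy, the isobutyl member's by -2.2 kcal/mol; the isobutyl member's barrier less the cyclopropyl member's makes a gap of +2.0 kcal/mol before the change and of +1.0 kcal/mol after, a move of 1.0 kcal/mol. With 128 pairs of 81 reactions of this class counted, barriers move by 1.2 kcal/mol in the median, gaps by 0.5 kcal/mol, each taken without its sign; in eight of ten pairs the gap moves by 0.9 kcal/mol at most; the order that is called in electronic energy, in 64 pairs, stands in free energy in 54, is turned round in none and is too close to call in 10; this pair is among those counted. Turning to a further pair of the class, the gap in electronic energy carries over to free energy as it is, within 0.9 kcal/mol in eight cases of ten; a single barrier is another matter: its median move, 1.2 kcal/mol, is at least twice the gap's, 0.5 kcal/mol; what is counted is what the change of the kind of energy does to a pair's gap, not the error of the harmonic treatment. Worked on this pair: a move of 1.0 kcal/mol, beyond the allowance of 0.9 kcal/mol; and the order that is called in electronic energy cannot be called in free energy.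

How often such an estimate holds was counted on some computed cases of the class; for further cases it may hold less often.

Outside that comparison, on the same geometries, the more reliable ωB97M-V/def2-TZVP gives electronic barriers of 20.1 kcal/mol for the cyclopropyl member and 21.0 kcal/mol for the isobutyl member. By those values the two barriers are too close to rank.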